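`O=C(c1ccc(-[c:8]2[n:4][s:7][c:1](=O)[o:9]2)cc1)C(F)(F)F`

Note to self: read the drawing before touching any energy. C8 carries the aryl ring, and a trifluoroacetyl group sits para to C8 on that ring. C8 is also bonded to N4 and O9. S7 is bonded to N4 and C1, and it has no substituent of its own. C1 carries the exocyclic carbonyl oxygen and is bonded to O9 as well. The heterocycle is a five-membered ring. The trifluoroacetyl group stays untouched on both sides of the arrow.

The reaction as drawn: `O=C(c1ccc(-[c:8]2[n:4][s:7][c:1](=O)[o:9]2)cc1)C(F)(F)F>>O=C(c1ccc([C:8]#[N+:4][S-:7])cc1)C(F)(F)F.O=[C:1]=[O:9]`.

As drawn, from left to right, this step is a loss of carbon dioxide from a 1,3,4-oxathiazol-2-one to a nitrile sulfide.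

Two bonds break, C8-O9 and S7-C1. C1 and O9 leave the ring with the exocyclic oxygen as carbon dioxide, and C1-O9 rises to a double bond. C8, N4 and S7 stay on the aryl ring as the nitrile sulfide.

The forecaster reasoned that the ring would give up its cyclic delocalization on the way to a high-energy dipole, and it guessed a barrier height from that cost. The forecaster judged S7-C1 to be the weaker ring bond. It expected S7-C1 to stretch first because sulfide character developing on S7 would ease it. The forecaster reasoned that C8-O9 should lag until the triple bond to N4 formed. It pictured a transition state central between ring and fragments, and it expected the path to run in two stages.

Now for the numbers: unless something else is named, an energy here is an electronic energy at B3LYP-D3(BJ)/def2-SVP in the gas phase, and a barrier is counted from the minimum at the reactant end of the path. By bond order is meant the Wiberg bond order in the IAO basis, by charge the IAO charge.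

Keep an eye on C8-O9 and S7-C1: at 23% of the stretch of the path in which the bonds change the electronic energy at B3LYP-D3(BJ)/def2-SVP in the gas phase is 23.3 kcal/mol above the minimum at the reactant end of the path, with C8-O9 at 1.71 Å (bond order 0.70), S7-C1 at 2.02 Å (0.78).

Where does the transition state lie? The transition state comes at 50% of the stretch of the path in which the bonds change. The blind forecast that the transition state would be central does not hold: judged by how far the bond changes have come, the transition state is late.

How high is that saddle point? The calculation gives a barrier of 34.8 kcal/mol in electronic energy above the minimum at the reactant end of the path at B3LYP-D3(BJ)/def2-SVP in the gas phase. Beside it stands a barrier of 43.2 kcal/mol in electronic energy above the minimum at the reactant end of the path at ωB97M-V/def2-TZVP//B3LYP-D3(BJ)/def2-SVP in the gas phase. For the height of the climb, the blind forecast of 32.0 kcal/mol for the barrier in electronic energy above the minimum at the reactant end of the path at B3LYP-D3(BJ)/def2-SVP in the gas phase came out 2.8 kcal/mol too low.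

Back to C8-O9 and S7-C1: C8-O9 is further along than S7-C1 at the transition state. The blind forecast that S7-C1 would change before C8-O9 along the path has the numbers leaning against it: they put C8-O9 ahead, though not by enough on every measure for a firm call. Now the shape of the path: the forecast that the path would run in two stages does not hold: along the path the bonds change in one stage.

Then C8-O9 and S7-C1 once more: at 73% of the stretch of the path in which the bonds change the electronic energy at B3LYP-D3(BJ)/def2-SVP in the gas phase is 29.5 kcal/mol above the minimum at the reactant end of the path, with C8-O9 at 2.25 Å (bond order 0.09), S7-C1 at 2.46 Å (0.25).

The point at 73% of that stretch is not the path's end: its energy stands 21.2 kcal/mol above the minimum at the product end of the path. The calculation reports a reaction energy in electronic energy between the minima at the two ends of the path at B3LYP-D3(BJ)/def2-SVP in the gas phase that comes to 8.3 kcal/mol. This step's reaction energy is better taken from ωB97M-V/def2-TZVP, which on the same geometries gives +18.1 kcal/mol.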